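`[H]/[N:4]=[CH:9]\[C:7](=C)[CH:1](O)[CH3:5]`

A hydroxyl group and a methyl group sit on C1, which carries one hydrogen besides. Next to C1 stands C7, which bears a methylene end and joins C1 to C9. C9 is the carbon of an imine and has one hydrogen of its own, and the imine nitrogen N4 carries one hydrogen as well. The step as drawn is `[H]/[N:4]=[CH:9]\[C:7](=C)[CH:1](O)[CH3:5]>>O[CH:1]=[CH2:5].C=[C:7]=[CH:9][NH2:4]`. By its class are meant the steps of two public data sets, computed anew, that share its pattern of bonds formed, broken and changed in order between the same elements.

One molecule goes in and two come out. The reactant is an open chain with no ring, and no atom on either side carries a formal charge. Its carbon-carbon double bond, out at the methylene end, and its carbon-nitrogen double bond are joined through C7-C9, and C1 hangs on the middle of that unit at C7. The hydrogen that moves is H5, one of the three on the methyl carbon C5. The C5-H5 bond breaks and the N4-H5 bond forms. The C1-C7 bond breaks too, and this is the cut that parts the chain into two molecules. C1-C5 rises to a double bond. C7-C9 rises to a double bond, and C9-N4 drops to a single bond. At the saddle point N4, C9, C7, C1, C5 and H5 form a ring of six atoms. The piece holding C1 and C5 leaves as vinyl alcohol, `[CH2:5]=[CH:1]O`, with the hydroxyl group on C1 untouched. The other piece is an allene, `C=[C:7]=[CH:9][NH2:4]`: C7 now stands between the methylene end and C9 with a double bond to each, and N4 is an amino nitrogen with two hydrogens.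

Counted from the minimum at the reactant end of the path: electronic energies, gas phase, geometries from B3LYP-D3(BJ)/def2-SVP throughout. The barrier of this step: 74.0 kcal/mol at M06-2X/def2-TZVP; 75.9 kcal/mol at ωB97M-V/def2-TZVP; the move, +1.9 kcal/mol. In its class, 41 steps computed alike, the same change comes to +1.7 kcal/mol in the median and to between +0.6 kcal/mol and +2.3 kcal/mol in eight of ten: this step lies inside that span. A next step of this class computed alike: its barrier at M06-2X/def2-TZVP plus the class's median, give or take 1.1 kcal/mol, is what to expect at ωB97M-V/def2-TZVP: it held in eight of ten or more of these steps. For this step too the sum came within the allowance: 75.7 kcal/mol, 0.2 kcal/mol from its barrier at ωB97M-V/def2-TZVP; with nothing added the two barriers lie 1.9 kcal/mol apart; this step is itself among the 41 steps counted.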